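`FC[C:3](CF)=[O+:7][O-:9].[OH2:2]>>FC[C:3](CF)([O:7][OH:9])[OH:2]`

`FC[C:3](CF)=[O+:7][O-:9].C[OH:2]>>C[O:2][C:3](CF)(CF)[O:7][OH:9]`

The two reactions shown share their class: either one, taken from left to right as drawn, is an addition of the O-H bond of a single water or alcohol molecule across a carbonyl oxide, computed in the gas phase.

One group changes between the two drawings, the group on O2: a hydrogen in the hydrogen member, a methyl in the methyl member. On the left-hand side of each reaction stands the carbonyl oxide: C3 carries two fluoromethyl groups and a double bond to the positively charged O7, which holds the negatively charged O9. Beside it stands the partner, water in the hydrogen member and methanol in the methyl member. On the right-hand side stands a single molecule, with O2 and O7 both on C3 and the former H2 on O9. In both reactions the right-hand side has two bonds that the left-hand side lacks, C3-O2 and O9-H2. O2-H2 is gone, and C3-O7 drops to a single bond. The changed group sits directly on O2 on both sides, and O2 is an atom whose bonds change. On the left-hand side O2 also carries H2. On the right-hand side O2 is bonded to C3, and the group stands next to that bond, one atom away from C3.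

Both reaction energies are defined alike: the difference between the separate, relaxed molecules of the two sides, with the left-hand side subtracted; neither the kind of energy nor the level changes: each number is an electronic reaction energy at B3LYP-D3(BJ)/def2-SVP; a difference of 1.0 kcal/mol or less is too close to call; above that, the lower reaction energy is the more negative or less positive one; the structures of reactants and products were optimised once, in the gas phase, and both media use them. The hydrogen member has a reaction energy of -51.3 kcal/mol in the gas phase, the methyl member one of -49.2 kcal/mol; the hydrogen member's reaction energy is the lower of the two, by 2.1 kcal/mol. In a conductor-like polarizable continuum model of acetonitrile the reaction energy of the hydrogen member is -45.1 kcal/mol and that of the methyl member -43.3 kcal/mol, so that the hydrogen member lies 1.8 kcal/mol lower. The difference, the methyl member's reaction energy less the hydrogen member's, is itself a reaction energy: that of a formal exchange, the methyl member's reaction run forwards and the hydrogen member's run backwards. The hydrogen member's reaction energy shifts by +6.2 kcal/mol between the gas phase and the conductor-like model of acetonitrile; the methyl member's shifts by +5.9 kcal/mol; the difference between the two changes by 0.3 kcal/mol, from +2.1 kcal/mol to +1.8 kcal/mol. Within the class (132 counted pairs from 95 reactions), 0.6 kcal/mol is the median size of a difference's change, 6.8 kcal/mol that of a reaction energy's shift; in eight pairs out of ten the change is 1.6 kcal/mol or less; of 87 pairs with a lower member in the gas phase, that member is still the lower in the conductor-like model of acetonitrile in 79, the other one in none, and the call is too close in 8; this pair is part of that count. Given a further pair from this class, the difference in the gas phase serves as the estimate in the conductor-like model of acetonitrile, to within 1.6 kcal/mol eight times out of ten; of the 87 ranked pairs the ranking survives in 79; single reaction energies are shifted at least twice as much, 6.8 kcal/mol against 0.6 kcal/mol in the median; whether the continuum model is right in itself, these counts do not say. Carried over unchanged, this pair's difference would be off by 0.3 kcal/mol, within the 1.6 kcal/mol allowed; and the hydrogen member keeps the lower reaction energy from the gas phase to the conductor-like model of acetonitrile.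

How often such an estimate holds was counted on some computed cases of the class; for further cases it may hold less often.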